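`COc1cccc([C:6]2=[CH:5][CH2:2][S:4](=O)(=O)[C@@H:1]2C)c1`

What is the barrier of the step drawn below, and how does its number change with the kind of energy and with the level of theory?

The reactant is a five-membered ring that contains one sulfur atom and four carbon atoms. S4 carries two oxygen atoms and is bonded to C1 and C2. C1 bears a methyl group and one hydrogen. C6 bears the methoxyphenyl ring and is joined to C1 on one side and by the ring double bond to C5 on the other. C5 carries one hydrogen and C2 carries two, so neither of these carbons has a substituent. As drawn, the reaction is `COc1cccc([C:6]2=[CH:5][CH2:2][S:4](=O)(=O)[C@@H:1]2C)c1>>COc1cccc(/[C:6]([CH:5]=[CH2:2])=[CH:1]/C)c1.O=[S:4]=O`. As drawn, from left to right, this step is a cheletropic loss of sulfur dioxide from a 3-sulfolene to a diene. C1-S4 and C2-S4 break, C2-C5 rises to a double bond, C6-C1 rises to a double bond, and C5-C6 drops to a single bond.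

The forecaster reasoned that the aryl group on C6 should conjugate with the new diene and lower the barrier. It expected the secondary carbon C1 to lower the barrier further. The forecaster thought that two carbon-sulfur bonds would be traded for an extra pi bond. It expected the conjugating aryl group to leave the electronic energy slightly downhill.

What follows is electronic energy at ωB97M-V/def2-TZVP on geometries from B3LYP-D3(BJ)/def2-SVP in the gas phase wherever nothing else is named, with each barrier counted from the minimum at the reactant end of the path. The bare electronic energy comes first, and the calculation gives a barrier of 37.9 kcal/mol in electronic energy above the minimum at the reactant end of the path at ωB97M-V/def2-TZVP//B3LYP-D3(BJ)/def2-SVP in the gas phase. The blind forecast of 30.0 kcal/mol for the barrier in electronic energy above the minimum at the reactant end of the path at ωB97M-V/def2-TZVP//B3LYP-D3(BJ)/def2-SVP in the gas phase was 7.9 kcal/mol too low.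

Zero-point energy is the first term to include, and the barrier then stands as a barrier of 35.7 kcal/mol in electronic energy with zero-point energy above the minimum at the reactant end of the path at ωB97M-V/def2-TZVP//B3LYP-D3(BJ)/def2-SVP in the gas phase. The next quantity is the heat taken up at constant pressure in passing from the minimum to the saddle point, with vibrational and thermal terms included for both. For this step that quantity appears as a barrier of 36.1 kcal/mol in enthalpy above the minimum at the reactant end of the path at ωB97M-V/def2-TZVP//B3LYP-D3(BJ)/def2-SVP in the gas phase. The harmonic treatment of free energy yields a barrier of 35.0 kcal/mol in free energy (harmonic, 1 atm) above the minimum at the reactant end of the path at ωB97M-V/def2-TZVP//B3LYP-D3(BJ)/def2-SVP in the gas phase. The treatment of the low modes is the next choice, and it yields a barrier of 35.1 kcal/mol in free energy (low modes after Grimme, 1 atm) above the minimum at the reactant end of the path at ωB97M-V/def2-TZVP//B3LYP-D3(BJ)/def2-SVP in the gas phase. The other standard state comes last, with a barrier of 35.0 kcal/mol in free energy (harmonic, 1 M) above the minimum at the reactant end of the path at ωB97M-V/def2-TZVP//B3LYP-D3(BJ)/def2-SVP in the gas phase and a barrier of 35.1 kcal/mol in free energy (low modes after Grimme, 1 M) above the minimum at the reactant end of the path at ωB97M-V/def2-TZVP//B3LYP-D3(BJ)/def2-SVP in the gas phase.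

The level of theory is the second thing to vary, on unchanged geometries. With the saddle point and the minima on both sides kept as optimised at B3LYP-D3(BJ)/def2-SVP, the barrier in electronic energy above the minimum at the reactant end of the path in the gas phase comes to 23.7 kcal/mol at B3LYP-D3(BJ)/def2-SVP, 26.1 kcal/mol at B3LYP/6-31G(d), 35.8 kcal/mol at M06-2X/def2-TZVP and 37.9 kcal/mol at ωB97M-V/def2-TZVP. The level that made the geometries is the reference for the next two numbers. Set against B3LYP-D3(BJ)/def2-SVP, B3LYP/6-31G(d)//B3LYP-D3(BJ)/def2-SVP raises the barrier, counted from the minimum at the reactant end of the path, by 2.4 kcal/mol, both in electronic energy in the gas phase. Set against B3LYP-D3(BJ)/def2-SVP, M06-2X/def2-TZVP//B3LYP-D3(BJ)/def2-SVP raises the barrier, counted from the minimum at the reactant end of the path, by 12.1 kcal/mol, both in electronic energy in the gas phase.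

The path ends at the open diene and free sulfur dioxide. The step has a 4.0 kcal/mol reaction energy in electronic energy between the minima at the two ends of the path at B3LYP-D3(BJ)/def2-SVP in the gas phase. The same step shows a 16.0 kcal/mol reaction energy in electronic energy between the minima at the two ends of the path at ωB97M-V/def2-TZVP//B3LYP-D3(BJ)/def2-SVP in the gas phase. The blind forecast of -4.0 kcal/mol for the reaction energy in electronic energy between the minima at the two ends of the path at ωB97M-V/def2-TZVP//B3LYP-D3(BJ)/def2-SVP in the gas phase was 20.0 kcal/mol too low.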